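In `C1COC(C[C:4]#[CH:5])O1.C[S:6][OH:3]>>C[S@@:6](/[CH:5]=[CH:4]/CC1OCCO1)=[O:3]`, the bonds to make are C4-H3 and C5-S6, and the bond to break is O3-H3. The step drawn here, read from left to right, is a syn addition of a sulfenic acid to an alkyne over five centres, giving the vinyl sulfoxide. The first partner, `[CH:5]#[C:4]CC1OCCO1`, is a terminal alkyne. C5 is its end carbon and bears one hydrogen; C4 is the inner carbon and bears a methylene group. That methylene group leads to the acetal carbon of a five-membered ring holding two oxygen atoms. The second partner, `C[S:6][OH:3]`, is a small sulfenic acid: S6 carries a methyl group and O3, and O3 carries H3. In the product, `C[S@:6](=[O:3])/[CH:5]=[CH:4]/CC1OCCO1`, C5 bears S6 and its own hydrogen, C4 bears the former H3 and the methylene group, and the C4-C5 triple bond has become a double bond. S6 now carries O3 as the sulfoxide oxygen, beside its methyl group, and is a stereocentre as drawn. Across the new double bond, the sulfoxide group and the methylene group stand trans. Counted from the separated molecules: electronic energies, gas phase, geometries from B3LYP-D3(BJ)/def2-SVP throughout. Between B3LYP/def2-SVP and B3LYP-D3(BJ)/def2-SVP this step's barrier moves by -6.8 kcal/mol: from 13.7 kcal/mol to 6.9 kcal/mol. Over 338 steps of the class, computed alike, that change has a median of -6.4 kcal/mol; its middle eight tenths run from -9.1 kcal/mol to -5.1 kcal/mol: this step lies inside that span. For a next step computed alike expect the barrier at B3LYP-D3(BJ)/def2-SVP within 2.7 kcal/mol of its barrier at B3LYP/def2-SVP plus the class's median: eight of ten or more of the counted steps lay inside. Taken as it is, this step's barrier at B3LYP/def2-SVP misses the one at B3LYP-D3(BJ)/def2-SVP by 6.8 kcal/mol; the sum comes to 7.3 kcal/mol with the median, 0.4 kcal/mol away: within the allowance. This step is itself among the 338 steps counted. This step's barrier is better taken from ωB97M-V/def2-TZVP, which on the same geometries gives 13.9 kcal/mol.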